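Student: Which bonds change in this step, and between which atoms?

Tutor: Look at what sits on the reacting atoms in `C[S@@:6](=O)[O:3][CH2:2][C:1](c1ccccn1)=[CH2:9]>>C[S@:6](=O)([CH2:9][C:1](c1ccccn1)=[CH2:2])=[O:3]`. On the left, S6 carries a methyl group, a doubly bonded oxygen and O3, and O3 links it to the methylene carbon C2. C2 is bonded to C1, and C1 bears a pyridine ring, attached through the ring carbon next to the nitrogen, and the terminal methylene carbon C9 through a double bond. The step drawn here, read from left to right, is a [2,3] rearrangement of an allyl sulfinate to an allyl sulfone. The left molecule is the sulfinate: its sulfur is bonded to carbon only through the methyl group, and the allyl unit hangs on oxygen. The right molecule is the sulfone: S6 carries the methyl group, two doubly bonded oxygens and C9. There C9 is a methylene carbon between S6 and C1, and C2 is the terminal methylene carbon. The C9-S6 bond forms, and C2-O3 breaks. C1-C2 rises to a double bond, and C9-C1 drops to a single bond. O3-S6 rises to a double bond, with sulfur as the one partner of O3 on the right.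

Both levels are run on one set of geometries, from B3LYP-D3(BJ)/def2-SVP; each reaction energy is taken between the reactant and the product, each at its lowest located minimum; all energies are electronic energies in the gas phase. This step's reaction energy reads 2.0 kcal/mol at B3LYP-D3(BJ)/def2-SVP and -13.1 kcal/mol at ωB97M-V/def2-TZVP; the shift is -15.1 kcal/mol; so the reaction energy changes sign with the level. Among the 97 steps counted for this class, the median shift is -14.6 kcal/mol and eight of ten fall between -15.5 kcal/mol and -13.5 kcal/mol; this step is among those counted and lies inside that span. As to a further step of the class, the reaction energy at ωB97M-V/def2-TZVP is estimated as the one at B3LYP-D3(BJ)/def2-SVP less 14.6 kcal/mol, with a margin of 1.1 kcal/mol, as far as that span reaches from the median; it is the shift's spread that the margin measures: how near either level comes to the true value is another matter. For this step the rule yields 2.0 kcal/mol less 14.6 kcal/mol, that is -12.6 kcal/mol, where ωB97M-V/def2-TZVP gives -13.1 kcal/mol; the difference, 0.5 kcal/mol, is inside the margin.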